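`CC[C:3]#[N+:5][CH2-:2].CCO[C:6]#[CH:7]`

C3 carries an ethyl group and is triple-bonded to N5, which bears the formal plus. On the other side of N5 sits C2, a methylene end with the formal minus. In the alkyne, C6 carries the ethoxy group through its oxygen, and C7 is the terminal carbon with one hydrogen. The step as drawn: `CC[C:3]#[N+:5][CH2-:2].CCO[C:6]#[CH:7]>>CCO[C:6]1=[CH:7][CH2:2][N:5]=[C:3]1CC`.

The step drawn here, read from left to right, is a 1,3-dipolar cycloaddition of a nitrile ylide to an alkyne.

Two bonds form, C3-C6 and C2-C7. The product `CCOC1=CCN=C1CC` holds a five-membered ring.

The forecaster pictured the ylide as a strongly nucleophilic dipole. It reasoned that the ethoxy group would polarize the triple bond, with C7 as the electron-rich end and C6 as the electron-poor end. The forecaster judged the pairing of C2 with C7 and of C3 with C6 to be the less favourable one electronically, which is probably mistaken, as the nucleophilic end of a simple nitrile ylide is usually the nitrile carbon, here C3. The forecaster expected a low barrier, raised by that supposed mismatch and by the donor on the alkyne. On the energy of the whole step, the forecaster reasoned that two strong carbon-carbon sigma bonds would form at the expense of one alkyne pi bond and the weak ylide bonding. The forecaster expected a very negative reaction energy, helped by a closed ring with a conjugated enol ether and imine.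

Now the calculation. Here the level is ωB97M-V/def2-TZVP//B3LYP-D3(BJ)/def2-SVP in the gas phase, energies are told in electronic energy and a barrier is measured from the separated molecules, save where something else is named. The climb to the saddle point comes out as a barrier of 6.9 kcal/mol above the separated molecules, in electronic energy at ωB97M-V/def2-TZVP//B3LYP-D3(BJ)/def2-SVP in the gas phase. For the barrier, the blind forecast of 9.5 kcal/mol for the barrier in electronic energy above the separated molecules at ωB97M-V/def2-TZVP//B3LYP-D3(BJ)/def2-SVP in the gas phase turned out 2.6 kcal/mol too high.

The same structures can be read at other levels. One set of structures, the saddle point and the minima on both sides as optimised at B3LYP-D3(BJ)/def2-SVP, gives a barrier in electronic energy above the separated molecules in the gas phase of 4.5 kcal/mol at B3LYP-D3(BJ)/def2-SVP, 6.2 kcal/mol at B3LYP-D3(BJ)/def2-TZVP, 4.9 kcal/mol at PBE0-D3(BJ)/def2-TZVP, 6.6 kcal/mol at ωB97X-D/def2-SVP and 6.9 kcal/mol at ωB97M-V/def2-TZVP.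

Next, each shift against the level of the geometries. With a change of basis set alone, going from B3LYP-D3(BJ)/def2-SVP to B3LYP-D3(BJ)/def2-TZVP//B3LYP-D3(BJ)/def2-SVP, in electronic energy in the gas phase, raises the barrier, counted from the separated molecules, by 1.7 kcal/mol. With a change of functional and basis set, going from B3LYP-D3(BJ)/def2-SVP to PBE0-D3(BJ)/def2-TZVP//B3LYP-D3(BJ)/def2-SVP, in electronic energy in the gas phase, moves the barrier, counted from the separated molecules, by 0.4 kcal/mol: the two values count as about the same. With a change of functional alone, going from B3LYP-D3(BJ)/def2-SVP to ωB97X-D/def2-SVP//B3LYP-D3(BJ)/def2-SVP, in electronic energy in the gas phase, raises the barrier, counted from the separated molecules, by 2.1 kcal/mol.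

Solvent comes last. To begin with, at B3LYP-D3(BJ)/def2-SVP, in electronic energy, a conductor-like polarizable continuum model of acetonitrile in place of the gas phase raises the barrier, counted from the separated molecules, by 1.9 kcal/mol. Switching the model, at B3LYP-D3(BJ)/def2-SVP, in electronic energy, the SMD (solvation model based on density) continuum model of acetonitrile in place of the gas phase raises the barrier, counted from the separated molecules, by 1.7 kcal/mol. Turning to toluene, at B3LYP-D3(BJ)/def2-SVP, in electronic energy, a conductor-like polarizable continuum model of toluene in place of the gas phase raises the barrier, counted from the separated molecules, by 1.1 kcal/mol. Switching the model again, at B3LYP-D3(BJ)/def2-SVP, in electronic energy, the SMD (solvation model based on density) continuum model of toluene in place of the gas phase raises the barrier, counted from the separated molecules, by 1.2 kcal/mol.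

Where does the step lead? The path ends on a -100.8 kcal/mol reaction energy between the minima at the two ends of the path, in electronic energy at ωB97M-V/def2-TZVP//B3LYP-D3(BJ)/def2-SVP in the gas phase. The same path shows a -95.8 kcal/mol reaction energy between the minima at the two ends of the path, in electronic energy at B3LYP-D3(BJ)/def2-SVP in the gas phase. The step also carries a -106.6 kcal/mol reaction energy between the separate, relaxed molecules of the two sides, in electronic energy at ωB97M-V/def2-TZVP//B3LYP-D3(BJ)/def2-SVP in the gas phase. The blind forecast of -68.0 kcal/mol for the reaction energy in electronic energy between the separate, relaxed molecules of the two sides at ωB97M-V/def2-TZVP//B3LYP-D3(BJ)/def2-SVP in the gas phase turned out 38.6 kcal/mol too high.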